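`CCC(=O)[CH2:2][c:5]1[n:6][o:7][c:8](=O)[o:4]1>>CCC(=O)[CH2:2][N:6]=[C:5]=[O:4].O=[C:8]=[O:7]`

`O=[c:8]1[o:7][n:6][c:5]([CH2:2]c2ccc(Cl)cc2)[o:4]1>>O=[C:8]=[O:7].Clc1ccc([CH2:2][N:6]=[C:5]=[O:4])cc1`

The two reactions shown share their class: either one, taken from left to right as drawn, is a loss of carbon dioxide from a dioxazolone to an isocyanate (the Lossen type).

The propanoyl member and the 4-chlorophenyl member each have a single dioxazolone on the left-hand side: a five-membered ring of two carbons, one nitrogen and two oxygens, with a carbonyl oxygen on one ring carbon and a methylene carbon on the other. The labels are common to both members. The ring runs C5, N6, O7, C8, O4 and back to C5; the carbonyl oxygen outside the ring stands on C8, and the methylene carbon C2 stands on C5. Each right-hand side holds two separate molecules: an isocyanate with the chain C2, N6, C5, O4, and carbon dioxide, which contains C8 and O7. C2-N6 forms. C2-C5, N6-O7 and C8-O4 break. C5-O4 rises to a double bond, and O7-C8 rises to a double bond as well. The one changed group is the substituent on C2: a propanoyl group in the propanoyl member, a 4-chlorophenyl group in the 4-chlorophenyl member. On each side this group sits directly on C2, an atom whose bonds change. On the left-hand side C2 links it to C5 of the ring, and on the right-hand side C2 links it to N6 of the isocyanate.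

Which member has the lower, that is the more negative, reaction energy is said only for differences above 1.0 kcal/mol; one definition serves both members: right-hand side less left-hand side, taken between the separate, relaxed molecules of the two sides; structures are not part of the comparison: reactants and products are the gas-phase ones in both media; the four reaction energies are electronic energies, computed at B3LYP-D3(BJ)/def2-SVP. The propanoyl member has a reaction energy of -41.7 kcal/mol in the gas phase, the 4-chlorophenyl member one of -38.6 kcal/mol: the propanoyl member is lower in reaction energy by 3.1 kcal/mol. Taken in a conductor-like polarizable continuum model of acetonitrile, the reaction energy is -40.4 kcal/mol in the propanoyl member's case and -37.1 kcal/mol in the 4-chlorophenyl member's, so that the propanoyl member lies 3.3 kcal/mol lower. The difference, the 4-chlorophenyl member's reaction energy less the propanoyl member's, is itself a reaction energy: that of a formal exchange, the 4-chlorophenyl member's reaction run forwards and the propanoyl member's run backwards. Between the gas phase and the conductor-like model of acetonitrile the shifts in reaction energy are +1.3 kcal/mol for the propanoyl member, +1.5 kcal/mol for the 4-chlorophenyl member; the difference between the two changes by 0.2 kcal/mol, from +3.1 kcal/mol to +3.3 kcal/mol. For this class the count runs over 269 pairs, which draw on 190 reactions: 0.2 kcal/mol is the median size of a difference's change, 1.1 kcal/mol that of a reaction energy's shift; in eight pairs out of ten the change is 0.5 kcal/mol or less; 104 pairs can be ranked in the gas phase, and in the conductor-like model of acetonitrile the ranking is unchanged in 96, reversed in none and lost, as too close, in 8; that count includes this pair. On a further pair from this class, the difference in the gas phase is kept as the estimate in the conductor-like model of acetonitrile, with 0.5 kcal/mol either way covering eight cases out of ten; the ranking is kept in 96 of 104 ranked pairs; for a single reaction energy the median shift is 1.1 kcal/mol, two times the difference's 0.2 kcal/mol or more; agreement between the two settings is counted; the accuracy of the continuum model is a separate matter. Carried over unchanged, this pair's difference would be off by 0.2 kcal/mol, within the 0.5 kcal/mol allowed; in the gas phase as in the conductor-like model of acetonitrile, the lower reaction energy belongs to the propanoyl member.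

How often such an estimate holds was counted on some computed cases of the class; for further cases it may hold less often.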